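In `C[C:6](=[O:9])[SiH2:5]c1ccco1>>C[C:6][O:9][SiH2:5]c1ccco1`, the bond to be made is Si5-O9 and the bond to be broken is Si5-C6.

As drawn, from left to right, this step is a 1,2-shift of silicon from carbon to oxygen in an acylsilane.

What does the starting molecule hold at its reacting atoms? C6 is a carbonyl carbon with three neighbours: a methyl carbon, O9 through a double bond, and Si5. Si5 has four neighbours: C6, two hydrogens and a carbon of the furan ring. O9 is bonded to C6 alone and carries no further group. No atom in the drawing bears a formal charge.

What is the ring on silicon? The furan ring has five members, four carbons and one oxygen, with two double bonds as drawn. Its carbon next to the ring oxygen is the point of attachment to the silyl group.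

How do the reacting atoms stand to each other as drawn? Si5 and O9 are both bonded to C6 and have no bond to each other, so the new bond joins two neighbours of one carbon.

What becomes of the link between C6 and O9? These two atoms stay bonded, and C6-O9 drops to a single bond. The methyl group and the furan ring have no bond among those that change.

What is new in the product, `C[C:6][O:9][SiH2:5]c1ccco1`? O9 now bridges C6 and Si5. C6 now bears two groups, the methyl carbon and O9, and stands as a carbene carbon. Si5 now bears O9, its two hydrogens and the ring carbon.

In this class one molecule passes through the saddle point; level, geometries and harmonic frequencies: B3LYP-D3(BJ)/def2-SVP, gas phase; both barriers count from the reactant at its lowest located minimum.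

The energy that vibrations keep at absolute zero, the zero-point energy, differs between starting point and saddle point: that difference is added.

This reaction's barrier: 35.2 kcal/mol in electronic energy, 34.5 kcal/mol with zero-point energy; the correction is -0.7 kcal/mol.

81 reactions counted for the class: a median correction of -0.7 kcal/mol, four in five between -1.1 kcal/mol and -0.4 kcal/mol.

A margin of 0.4 kcal/mol around the electronic barrier less 0.7 kcal/mol took in at least four in five of these reactions: keep it for a further reaction.

35.2 kcal/mol less 0.7 kcal/mol leaves 34.5 kcal/mol; computed: 34.5 kcal/mol; the gap, 0.0 kcal/mol, lies inside the margin. This step's electronic barrier is better taken from ωB97M-V/def2-TZVP, which on the same geometries gives 28.0 kcal/mol.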